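`C[C:3]#[N+:9][CH2-:7].C/[N:1]=[CH:6]/CC(F)(F)F>>C[C:3]1=[N:9][CH2:7][N:1](C)[C@@H:6]1CC(F)(F)F`

`C[C:3]#[N+:9][CH2-:7].C/[N:1]=[CH:6]/CC(F)F>>C[C:3]1=[N:9][CH2:7][N:1](C)[C@@H:6]1CC(F)F`

The two reactions shown share their class: either one, taken from left to right as drawn, is a 1,3-dipolar cycloaddition of a nitrile ylide to an imine.

The trifluoromethyl member and the difluoromethyl member start from the same nitrile ylide and give the same kind of ring. On the left-hand side of each stand two molecules: that ylide, with a methyl group on C3 and a methylene end at C7, and an imine, with a methyl group on N1 and a carbon chain on C6. On the right-hand side of each stands one molecule, a five-membered ring with one carbon-nitrogen double bond in it. In ring order the atoms are C3, N9, C7, N1 and C6. Two bonds form, the same in both reactions: C3-C6 joins the ylide's methyl-bearing carbon to the imine carbon, and C7-N1 joins its methylene end to the imine nitrogen. No bond is lost outright. C6-N1 drops to a single bond, and the triple bond of the ylide is a double bond in the ring. The one group that changes stands at the end of the chain: trifluoromethyl in one member, difluoromethyl in the other. It stands on none of the atoms whose bonds change and next to none of them. On both sides a methylene carbon lies between it and C6, which is a ring atom on the right-hand side.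

Both reaction energies are defined alike: the difference between the separate, relaxed molecules of the two sides, with the left-hand side subtracted; the reaction energies compared come from the single level B3LYP-D3(BJ)/def2-SVP, for the gas phase; lower means further towards the negative; at 1.0 kcal/mol or less apart, two reaction energies are too close to call; reactants and products keep the structures optimised at B3LYP-D3(BJ)/def2-SVP, where their harmonic frequencies are computed as well; the conditions behind a free energy are an ideal gas at 1 atm for each molecule, and 298.15 K; a product that is one molecule has less free motion than the two reactants had, and only the free energy counts that loss of entropy.

Taken in electronic energy, the reaction energy is -62.9 kcal/mol in the trifluoromethyl member's case and -65.1 kcal/mol in the difluoromethyl member's; the difference comes to 2.2 kcal/mol, and the lower value belongs to the difluoromethyl member.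

In free energy the reaction energy of the trifluoromethyl member is -43.1 kcal/mol and that of the difluoromethyl member -45.0 kcal/mol, so that the difluoromethyl member lies 1.9 kcal/mol lower.

Subtracting the trifluoromethyl member's reaction energy from the difluoromethyl member's gives the energy of a formal exchange: the difluoromethyl member's reaction forwards, the trifluoromethyl member's backwards.

The shifts from electronic energy to free energy are +19.8 kcal/mol (the trifluoromethyl member) and +20.1 kcal/mol (the difluoromethyl member); that takes the difference from -2.2 kcal/mol to -1.9 kcal/mol: a change of 0.3 kcal/mol.

In this class, where 41 pairs of 41 reactions are counted, the median sizes are 19.2 kcal/mol for the shift of a reaction energy and 0.3 kcal/mol for the change of a difference; in eight pairs out of ten the change stays at 0.5 kcal/mol or less; 35 pairs can be ranked in electronic energy, and in free energy the ranking is unchanged in 32, reversed in none and lost, as too close, in 3; this pair was itself counted for the class.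

On a further pair from this class, take the difference as it stands in electronic energy and use that value in free energy: eight pairs out of ten stay within 0.5 kcal/mol; the lower member stays the lower in 32 of 35 pairs that can be ranked; a difference changes by 0.3 kcal/mol in the median, a reaction energy on its own shifts by 19.2 kcal/mol: at least twice as much; the accuracy of the harmonic treatment is not what these counts test.

For this pair the rule is off by 0.3 kcal/mol, a miss within the 0.5 kcal/mol that covers eight pairs in ten; in electronic energy as in free energy, the lower reaction energy belongs to the difluoromethyl member.

How often such an estimate holds was counted on some computed cases of the class; for further cases it may hold less often.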